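`C/[CH:7]=[N+:6](/C)[O-:8].c1coc(C[C:3]#[CH:2])n1>>C[C@H:7]1[N:6](C)[O:8][CH:2]=[C:3]1Cc1ncco1`

`C/[CH:7]=[N+:6](/C)[O-:8].FC(F)(F)OC[C:3]#[CH:2]>>C[C@H:7]1[N:6](C)[O:8][CH:2]=[C:3]1COC(F)(F)F`

Each of the two reactions drawn here, read from left to right, is a 1,3-dipolar cycloaddition of a nitrone to an alkyne.

The single change between the two structures is the group on the methylene carbon of the alkyne: an oxazole ring in the oxazol-2-yl member, a trifluoromethoxy group in the trifluoromethoxy member. The oxazole ring has one oxygen and one nitrogen among its five atoms and is attached through the carbon between them. In the trifluoromethoxy group, an oxygen links the methylene carbon to a carbon bearing three fluorines. In both members the methylene carbon stands between the changed group and C3, an atom that gains a bond; the group is next to no reacting atom. C2 is the terminal alkyne carbon and bears one hydrogen. The partner in both reactions is the same nitrone: C7 bears a methyl group and a hydrogen and is double-bonded to N6, N6 carries a methyl group and a formal positive charge, and O8 carries a formal negative charge. Two bonds form, C7-C3 and O8-C2, and no bond breaks. C7-N6 drops to a single bond, and C3-C2 goes from triple to double. Each product has a five-membered ring of N6, O8, C2, C3 and C7, with no formal charges. The changed group stays on its methylene carbon, now attached to the ring at C3.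

The kind of energy and the medium stay the same throughout: electronic energy, in the gas phase; no structure is optimised anew for either level: the geometries are those of B3LYP-D3(BJ)/def2-SVP; at 1.0 kcal/mol or less a gap counts as too close to call; either member's barrier starts from the separated molecules. At B3LYP-D3(BJ)/def2-SVP the barrier is 7.7 kcal/mol for the oxazol-2-yl member and 4.9 kcal/mol for the trifluoromethoxy member; the gap is 2.8 kcal/mol, and the lower barrier is the trifluoromethoxy member's. The barriers at ωB97M-V/def2-TZVP are 13.4 kcal/mol for the oxazol-2-yl member and 10.4 kcal/mol for the trifluoromethoxy member; the gap is 3.0 kcal/mol, and the lower barrier is the trifluoromethoxy member's. With the change of level the oxazol-2-yl member's barrier moves by +5.7 kcal/mol and the trifluoromethoxy member's by +5.5 kcal/mol; the gap between the two, counted as the trifluoromethoxy member's barrier less the oxazol-2-yl member's, changes from -2.8 kcal/mol to -3.0 kcal/mol, by 0.2 kcal/mol. Taking the counted pairs of the class together, 258 pairs of 264 reactions, barriers move by 4.9 kcal/mol in the median, gaps by 0.5 kcal/mol, each taken without its sign; in eight of ten pairs the gap moves by 1.0 kcal/mol at most; among the 180 pairs with a called gap at B3LYP-D3(BJ)/def2-SVP the order is the same at ωB97M-V/def2-TZVP for 148, the other way round for 1 and too close to call for 31; the count takes in this pair too. For a further pair of this class, what the gap is at B3LYP-D3(BJ)/def2-SVP serves as the estimate at ωB97M-V/def2-TZVP, and eight of ten stay within 1.0 kcal/mol of that; a single barrier is another matter: its median move, 4.9 kcal/mol, is at least twice the gap's, 0.5 kcal/mol; these numbers are on the change of level alone, not on how true either level is. The gap of this pair moves by 0.2 kcal/mol, which lies within the 1.0 kcal/mol that covers eight cases of ten; and the order stands: the lower barrier is the trifluoromethoxy member's at B3LYP-D3(BJ)/def2-SVP and at ωB97M-V/def2-TZVP.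

How often such an estimate holds was counted on some computed cases of the class; for further cases it may hold less often.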